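`Clc1ccc([N:6]=[N+:8]=[N-:1])cc1.O=C1OC(=O)[CH:9]=[CH:3]1`

Two bonds to make: N6-C3 and N1-C9. Nothing is drawn as breaking outright. The whole step as drawn: `Clc1ccc([N:6]=[N+:8]=[N-:1])cc1.O=C1OC(=O)[CH:9]=[CH:3]1>>O=C1OC(=O)[C@H:9]2[N:1]=[N:8][N:6](c3ccc(Cl)cc3)[C@@H:3]12`. As drawn, from left to right, this step is a 1,3-dipolar cycloaddition of an azide to an alkene.

Reading the labels: in the azide, N6 carries the chlorophenyl ring, with the chlorine para to it, N8 is the central nitrogen and N1 is the terminal one. C3 and C9 are the two carbons of the ring double bond in the anhydride, each bearing one hydrogen and each joined to a carbonyl carbon. The ring oxygen and both carbonyl groups stay as drawn, and so does the chlorophenyl ring. N6 ends up on C3 and N1 on C9, so a new five-membered ring closes through N1, N8, N6, C3 and C9, fused onto the anhydride ring along C3-C9. In the drawn product N6-N8 drops to a single bond, C3-C9 drops to a single bond, and N1 and N8 share a double bond. C3 and C9 are both stereocentres there.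

Three things to pin down on the way: where the transition state lies, how high it stands, and in what order the two new bonds change.

Note to self on conventions: here the level is B3LYP-D3(BJ)/def2-SVP in the gas phase, energies are told in electronic energy and a barrier is measured from the complex of the two partners, save where something else is named. Also, by bond order is meant the Wiberg bond order in the IAO basis, by charge the IAO charge.

Look at N6-C3 and N1-C9 on the climb. 23% into the stretch of the path in which the bonds change, the electronic energy at B3LYP-D3(BJ)/def2-SVP in the gas phase stands at 12.2 kcal/mol above the complex of the two partners; N6-C3 is 2.32 Å long (bond order 0.14), N1-C9 is 2.39 Å long (0.13).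

Where on the stretch does the transition state lie? The transition state comes at 51% of the stretch of the path in which the bonds change.

How high is the barrier? The calculation gives a barrier of 17.6 kcal/mol above the complex of the two partners, in electronic energy at B3LYP-D3(BJ)/def2-SVP in the gas phase. Alongside stands a barrier of 21.3 kcal/mol above the complex of the two partners, in electronic energy at ωB97M-V/def2-TZVP//B3LYP-D3(BJ)/def2-SVP in the gas phase.

How far have the two forming bonds come at the transition state? At the transition state the two forming bonds stand, on average, at 40% of their change in bond order; under 40% counts as early and over 60% as late, so it is central; the per cent of the stretch measures something else, the place on the way.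

The path runs in one stage.

Do N1-C9 and N6-C3 change together or one after the other? Along the path N1-C9 and N6-C3 change together.

Where does each of the two reach the midpoint of its change? N6-C3 is half changed at 59% of the stretch of the path in which the bonds change, and N1-C9 is half changed at 57% of that stretch.

Now the other side of the barrier, with N6, C3, N1 and C9 as the atoms to watch again. 96% into the stretch of the path in which the bonds change, the electronic energy at B3LYP-D3(BJ)/def2-SVP in the gas phase stands at 6.0 kcal/mol below the complex of the two partners; N6-C3 is 1.57 Å long (bond order 0.88), N1-C9 is 1.57 Å long (0.91).

The path goes on beyond the point at 96% of that stretch: the energy there is still 9.0 kcal/mol above the minimum at the product end of the path. The step has a reaction energy that comes to -15.0 kcal/mol between the minima at the two ends of the path, in electronic energy at B3LYP-D3(BJ)/def2-SVP in the gas phase.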